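Bonds to make and break, read off `CS[C:1]([O:8][CH2:3][C:4](c1ccccn1)=[CH2:5])=[S:7]>>CS[C:1](=[O:8])[S:7][CH2:5][C:4](c1ccccn1)=[CH2:3]`: S7-C5 forms and O8-C3 breaks. The step drawn here, read from left to right, is a concerted [3,3] rearrangement of an O-allylic thiono compound to the S-allylic thiolo compound.

In the reactant, C1 carries three groups: a methylthio group through its sulfur, S7 by a double bond, and O8 by a single bond. O8 links on to the methylene carbon C3, and C3 is bonded to C4. C4 is an alkene carbon. Its double bond goes to the terminal methylene C5, and its other substituent is a pyridine ring, attached through the ring carbon next to the nitrogen. The reacting atoms run S7, C1, O8, C3, C4, C5 as an open chain, and its two ends, S7 and C5, are the pair that have to bond. At the saddle point these six atoms form a ring, in the chair shape. On the product side, C1-O8 rises to a double bond and S7-C1 drops to a single bond. C3-C4 rises to a double bond and C4-C5 drops to a single bond. C5 now bears S7, and C3 is the terminal methylene.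

Barriers from the reactant at its lowest located minimum, in electronic energy, in the gas phase, on geometries optimised at B3LYP-D3(BJ)/def2-SVP. 24.9 kcal/mol at B3LYP-D3(BJ)/def2-SVP, 23.1 kcal/mol at B3LYP-D3(BJ)/def2-TZVP: this step's barrier moves by -1.8 kcal/mol between the two. Among the 201 steps of its class computed alike the median move is -1.4 kcal/mol; between -2.1 kcal/mol and -0.8 kcal/mol lie eight of ten: this step lies inside that span. The barrier at B3LYP-D3(BJ)/def2-TZVP of a next step computed alike is estimated by its barrier at B3LYP-D3(BJ)/def2-SVP with the class's median added, give or take 0.7 kcal/mol: eight of ten or more of the counted steps lay inside. This step itself: 24.9 kcal/mol at B3LYP-D3(BJ)/def2-SVP against 23.1 kcal/mol at B3LYP-D3(BJ)/def2-TZVP, 1.8 kcal/mol apart; with the median added 23.5 kcal/mol, 0.4 kcal/mol apart: within the allowance. This step is itself among the 201 steps counted.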